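Question: for the addition of `[CH2:8]=[N+:9]=[N-:1]` to `CC(=O)O[C:4]1=[CH:6]CCC1`, giving `CC(=O)O[C@]12CCC[C@H]1CN=N2`, how high is the barrier, how long are the two new bonds at the saddle point, and where on the path does that saddle point lie?

The forecaster thought at once of a cycloaddition of a three-atom unit across a carbon-carbon double bond. It reasoned that both new bonds would close in a single transition state. The forecaster argued that the ester oxygen should push electron density into the double bond, so that C6 should be the terminus with the greater share of electrons. The forecaster judged that C4 should be the poorer terminus and the harder one to approach. The forecaster pictured C8 as the nucleophilic end of its molecule. It reasoned that the contact of C8 with C6 should have the best orbital match and the easiest approach, so this distance was expected to be the shorter of the two at the saddle point. The contact of N1 with C4 was expected to stay clearly longer, since the forecaster thought a carbon bearing the acetoxy group and heading for four non-hydrogen neighbours would be reached with difficulty. On the barrier the forecaster reasoned in two directions. It supposed that a reactive three-atom partner and an alkene fed by oxygen should go well with each other, which is probably mistaken here, since diazomethane prefers electron-poor alkenes. The trisubstituted alkene inside a ring and the acetoxy group should make the approach costly, and the forecaster thought that the carbonyl of the ester should take back part of the oxygen's donation. On the position the forecaster argued that a reaction releasing much energy should have long forming bonds and little distortion at its saddle point, so that the saddle point should come early.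

Now the structures as drawn, and then the calculation. For the names, partner A is `[CH2:8]=[N+:9]=[N-:1]`, which bears N1, C8 and N9, and partner B is `CC(=O)O[C:4]1=[CH:6]CCC1`, which bears C4 and C6. The product holds a new five-membered ring fused to the cyclopentane ring along C4 and C6. C8-C6 forms and N1-C4 forms, and these are the only bonds newly made. C6-C4 drops to a single bond, and C8-N9 drops to a single bond as well. The reacting atoms N1, N9, C8, C6 and C4 make up a ring of five atoms at the transition state, and the path has a single stage.

Geometry comes before energy. The optimised saddle point has C8-C6 measuring 2.23 Å at the transition state, against C8-C6 measuring 1.54 Å at the product end of the path. The blind forecast of 2.20 Å for C8-C6 at the transition state came out 0.03 Å too short, which counts as a hit. The other new contact is the one to the carbon bearing the acetoxy group: the same structure shows N1-C4 measuring 2.35 Å, and the finished ring shows N1-C4 measuring 1.50 Å at the product end of the path. On that distance, the blind forecast of 2.55 Å for N1-C4 at the transition state came out 0.20 Å too long. The motion across the saddle point has a single imaginary frequency of 492i cm-1.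

The height of the saddle point is the next question, and it needs a convention: the level is ωB97M-V/def2-TZVP//B3LYP-D3(BJ)/def2-SVP in the gas phase and the energies are given in electronic energy, unless something else is named; a barrier is counted from the separated molecules. How does the answer depend on the functional and the basis set? On one fixed set of geometries, with the saddle point and the minima on both sides kept as optimised at B3LYP-D3(BJ)/def2-SVP, the barrier in electronic energy above the separated molecules in the gas phase comes to 11.3 kcal/mol at B3LYP-D3(BJ)/def2-SVP, 9.9 kcal/mol at B3LYP-D3(BJ)/6-31G(d), 13.6 kcal/mol at M06-2X/6-311+G(d,p), 16.4 kcal/mol at M06-2X/def2-TZVP and 15.1 kcal/mol at ωB97M-V/def2-TZVP. The blind forecast of 19.0 kcal/mol for the barrier in electronic energy above the separated molecules at ωB97M-V/def2-TZVP//B3LYP-D3(BJ)/def2-SVP in the gas phase came out 3.9 kcal/mol too high. On the far side of the climb the calculation finds a -44.7 kcal/mol reaction energy in electronic energy between the separate, relaxed molecules of the two sides at ωB97M-V/def2-TZVP//B3LYP-D3(BJ)/def2-SVP in the gas phase.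

What remains is how far the bonding has come when the saddle point is reached. For what follows, the bond orders are of Wiberg's kind, in the IAO basis and the charges are IAO charges, at B3LYP-D3(BJ)/def2-SVP. In these terms C8-C6 stands at 35% of its change in bond order at the transition state, and N1-C4 stands at 26% of its change in bond order. The bonds that give way are between single and double, with a bond order of 1.51 for C6-C4 and a bond order of 1.32 for C8-N9. Over both new bonds, on average the two forming bonds stand at 31% of their change in bond order. As to the place of the saddle point on the path, the blind forecast that the transition state would be early holds: the transition state is early.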